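`C[C:7](N[CH:5]=[O:4])=[CH2:9]`

The bonds of this step change in a ring of four atoms at the saddle point, made up of the reacting atoms C7, C5, O4 and C9, in the reaction `C[C:7](N[CH:5]=[O:4])=[CH2:9]>>C[C@:7]12N[C@H:5]1[O:4][CH2:9]2`. In this step, as in every member of its class, a carbon-carbon bond forms, a carbon-oxygen bond forms, a carbon-carbon double bond becomes a single bond and a carbon-oxygen double bond becomes a single bond; the members are steps that start from one molecule, all from a public data set and recomputed here. Of a structure only the changing bonds, and which of them have an atom in common, decide on membership; 9 non-hydrogen atoms is the largest member's size. The reactant is an open-chain formamide whose nitrogen carries one hydrogen and an alkene carbon. Its formyl carbon C5 bears one hydrogen and the nitrogen, and is double-bonded to O4. The alkene carbon C7 bears the same nitrogen and a methyl group, and is double-bonded to the methylene end C9. The nitrogen is the one atom between C5 and C7, and O4 and C9 stand at the two ends of the chain. In the step, C7-C5 forms between the two carbons on the nitrogen, and C9-O4 forms between the two chain ends. C7-C9 drops to a single bond, and C5-O4 drops to a single bond. The product is a bicycle: an aziridine ring of nitrogen, C5 and C7 shares the new bond C7-C5 with an oxetane ring that holds O4 and C9. C7 now bears four non-hydrogen neighbours, among them the methyl group, and C5 bears one hydrogen beside nitrogen, C7 and O4. O4 is an ether oxygen between C5 and C9. Measured from the minimum at the reactant end of the path, the two barriers share one level, B3LYP-D3(BJ)/def2-SVP in the gas phase, which also gave geometries and harmonic frequencies; in this class one molecule passes through the saddle point. The energy that vibrations keep at absolute zero, the zero-point energy, differs between starting point and saddle point: that difference is added to the electronic barrier. With zero-point energy the barrier of this step reads 97.6 kcal/mol, in electronic energy 99.8 kcal/mol: they differ by the correction, -2.2 kcal/mol. 107 steps of the class are counted: their median correction is -1.6 kcal/mol, and four of five run from -2.5 kcal/mol to -1.0 kcal/mol; this step's correction lies inside that range. The rule to carry over: electronic barrier less 1.6 kcal/mol gives the barrier with zero-point energy, within 0.9 kcal/mol for at least four in five counted steps. For this step the median correction gives 98.2 kcal/mol, the computed barrier 97.6 kcal/mol: a gap of 0.6 kcal/mol, inside the margin.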